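In `COc1cccc([S@@:5](=O)[O:9][CH2:4][CH:6]=[CH2:2])c1>>COc1cccc([S@:5](=O)([CH2:2][CH:6]=[CH2:4])=[O:9])c1`, sulfur S5 on the left carries a benzene ring, one doubly bonded oxygen and the singly bonded O9; O9 carries the methylene carbon C4, C4 is joined to the methine carbon C6, and C6 is doubly bonded to the terminal methylene carbon C2. As drawn, from left to right, this step is a [2,3] rearrangement of an allyl sulfinate to an allyl sulfone. The benzene ring bears a methoxy group meta to S5, and the three-carbon chain has hydrogens as its sole substituents. The sulfinate `[CH2:2]=[CH:6][CH2:4][O:9][S@:5](=O)c1cccc(OC)c1` is drawn with a defined configuration at S5. The product `[CH2:4]=[CH:6][CH2:2][S:5](=O)(=[O:9])c1cccc(OC)c1` is a sulfone: S5 has two doubly bonded oxygens, one of them O9, along with the benzene ring and the carbon C2. C2-S5 is the new bond, and C4-O9 is lost. Within the chain, C2-C6 drops to a single bond and C6-C4 rises to a double bond, which leaves C4 as the terminal methylene carbon of a chain attached through C2. O9-S5 rises to a double bond. The sulfone is drawn with no stereocentre at S5, its two oxygens being alike. Each reaction energy is taken between the reactant and the product, each at its lowest located minimum; both levels are run on one set of geometries, from B3LYP-D3(BJ)/def2-SVP; the energies are electronic, in the gas phase. This step's reaction energy is -10.6 kcal/mol at M06-2X/def2-TZVP and -12.6 kcal/mol at ωB97M-V/def2-TZVP; the shift is -2.0 kcal/mol. Within the class, over 97 counted steps, shifts run from -2.4 kcal/mol to -1.8 kcal/mol in eight cases of ten, with a median of -2.1 kcal/mol; this step, one of those counted, lies inside that span. With a further step of this class in hand, the class's rule gives its reaction energy at ωB97M-V/def2-TZVP as the one at M06-2X/def2-TZVP less 2.1 kcal/mol, allowing 0.3 kcal/mol (how far the span above reaches from its median); the margin tells how well the one level can stand in for the other in this class, not how accurate either is. Worked on this step, -10.6 kcal/mol less 2.1 kcal/mol makes -12.7 kcal/mol; at ωB97M-V/def2-TZVP the calculation gives -12.6 kcal/mol; the difference, 0.1 kcal/mol, is inside the margin.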